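In `[CH2:2]=[CH:1][C@@H:6]([O:5][C:8](=[NH:4])C(F)(F)F)C1CC1` the bond N4-C2 has to form and the bond O5-C6 has to break. N4 carries a hydrogen and is double-bonded to C8, O5 links C8 to C6, and C6 carries a ring of three carbons and the vinyl carbons C1 and C2. The other bonds between these atoms shift with the two named ones: C8-O5 rises to a double bond, N4-C8 drops to a single bond, C6-C1 rises to a double bond and C1-C2 drops to a single bond. The trifluoromethyl group stays on C8, and the ring of three carbons stays on C6. What results is `O=C(NC/C=C\C1CC1)C(F)(F)F`.

As drawn, from left to right, this step is a [3,3]-sigmatropic rearrangement of an allylic imidate to an amide (the Overman type).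

What joins the two sides? The saddle point and the minima on both sides were optimised at B3LYP-D3(BJ)/def2-SVP in the gas phase. At the saddle point the reacting atoms N4, C8, O5, C6, C1 and C2 form a ring of six atoms, a chair.

How high is that saddle point, and how far does its number differ from one level to another? Barriers are counted from the reactant at its lowest located minimum; unless something else is named they are given in electronic energy, in the gas phase, at B3LYP-D3(BJ)/def2-SVP. For this step the calculation gives a barrier of 30.4 kcal/mol in electronic energy above the reactant at its lowest located minimum at B3LYP-D3(BJ)/def2-SVP in the gas phase. The step as a whole comes out with a -18.1 kcal/mol reaction energy in electronic energy between the separate, relaxed molecules of the two sides at B3LYP-D3(BJ)/def2-SVP in the gas phase.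

What does B3LYP/def2-SVP give, as a single point on those geometries? The saddle point comes out with a barrier of 33.9 kcal/mol in electronic energy above the reactant at its lowest located minimum at B3LYP/def2-SVP//B3LYP-D3(BJ)/def2-SVP in the gas phase. For the two sides, the same geometries yield a -19.7 kcal/mol reaction energy in electronic energy between the separate, relaxed molecules of the two sides at B3LYP/def2-SVP//B3LYP-D3(BJ)/def2-SVP in the gas phase. Set against B3LYP-D3(BJ)/def2-SVP, B3LYP/def2-SVP//B3LYP-D3(BJ)/def2-SVP raises the barrier, counted from the reactant at its lowest located minimum, by 3.5 kcal/mol, both in electronic energy in the gas phase.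

What comes out at M06-2X/6-311+G(d,p), where functional and basis set both differ from those of the optimisation? On the same geometries the saddle point comes out with a barrier of 36.3 kcal/mol in electronic energy above the reactant at its lowest located minimum at M06-2X/6-311+G(d,p)//B3LYP-D3(BJ)/def2-SVP in the gas phase. The two sides are separated by a -15.7 kcal/mol reaction energy in electronic energy between the separate, relaxed molecules of the two sides at M06-2X/6-311+G(d,p)//B3LYP-D3(BJ)/def2-SVP in the gas phase. Set against B3LYP-D3(BJ)/def2-SVP, M06-2X/6-311+G(d,p)//B3LYP-D3(BJ)/def2-SVP raises the barrier, counted from the reactant at its lowest located minimum, by 5.9 kcal/mol, both in electronic energy in the gas phase.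

One level remains open: what does ωB97M-V/def2-TZVP give on the same geometries? The saddle point now stands at a barrier of 35.8 kcal/mol in electronic energy above the reactant at its lowest located minimum at ωB97M-V/def2-TZVP//B3LYP-D3(BJ)/def2-SVP in the gas phase. Between the two sides the calculation has a -15.5 kcal/mol reaction energy in electronic energy between the separate, relaxed molecules of the two sides at ωB97M-V/def2-TZVP//B3LYP-D3(BJ)/def2-SVP in the gas phase. Set against B3LYP-D3(BJ)/def2-SVP, ωB97M-V/def2-TZVP//B3LYP-D3(BJ)/def2-SVP raises the barrier, counted from the reactant at its lowest located minimum, by 5.4 kcal/mol, both in electronic energy in the gas phase.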